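Which bonds have to be made and broken in `CCC[C:3]#[N+:7][S-:5].c1ccc([C:9]#[CH:2])nc1>>CCC[c:3]1[n:7][s:5][cH:2][c:9]1-c1ccccn1`, and what sits at the reacting atoms?

As drawn, from left to right, this step is a 1,3-dipolar cycloaddition of a nitrile sulfide to an alkyne.

Two new bonds are needed, C3-C9 and S5-C2, and none of the bonds drawn in the reactants breaks. The nitrile sulfide `CCC[C:3]#[N+:7][S-:5]` is a chain of three atoms: C3 carries a propyl group and a triple bond to N7, N7 bears the formal positive charge, and S5 at the other end bears the formal negative charge. The alkyne `[CH:2]#[C:9]c1ccccn1` is terminal: C2 carries one hydrogen, and C9 carries a pyridine ring, attached through the ring carbon next to the pyridine nitrogen. The new bond C3-C9 joins the carbon with the propyl group to the carbon with the pyridine ring, and S5-C2 joins the sulfur to the carbon with the hydrogen. The product `CCC[c:3]1[n:7][s:5][cH:2][c:9]1-c1ccccn1` is an isothiazole, whose five-membered ring runs through C3, N7, S5, C2 and C9 and has no formal charges. C3-N7 and C9-C2, each drawn triple in its reactant, are ring bonds there.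

No structure was relaxed in a solvent model: each such model acts on the gas-phase geometries as they are; the barriers told here are electronic energies, all at B3LYP-D3(BJ)/def2-SVP; the zero of every barrier is the separated molecules. This step's barrier is 3.0 kcal/mol in the gas phase and 5.6 kcal/mol in a conductor-like polarizable continuum model of toluene: a change of +2.6 kcal/mol. Taking the 413 counted steps of the class together, eight of ten shifts lie from +1.0 kcal/mol to +2.0 kcal/mol, around a median of +1.3 kcal/mol; this step, itself counted, lies above that span. Turning to a further step of this class, the barrier in the gas phase plus 1.3 kcal/mol serves as the estimate of the one in the conductor-like model of toluene; that estimate has a margin of 0.7 kcal/mol (so far does the span reach from its median); no error of a continuum model is in that margin, only the spread of the shift; with 0.7 kcal/mol of margin on 1.3 kcal/mol, eight cases of ten share the sign of the shift, while its size runs from +1.0 kcal/mol to +2.0 kcal/mol. With this step's own numbers the rule reads 3.0 kcal/mol plus 1.3 kcal/mol, or 4.3 kcal/mol; the calculation in the conductor-like model of toluene gives 5.6 kcal/mol, and that leaves 1.3 kcal/mol, outside the margin; the barrier in the gas phase, left as it is, lies 2.6 kcal/mol from the value computed in the conductor-like model of toluene.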